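In `COC(OC)[C:5]#[N+:4][CH-:3]/[CH:9]=[CH:8]\[CH3:6]` the carbon C5 carries a dimethoxymethyl group and is triple-bonded to N4, which is positive as drawn and stands next to the negative C3. C3 carries a vinyl unit, C9 and C8, and C8 in turn carries the methyl carbon C6, one of whose hydrogens is the named H6. The right side of the reaction is `COC(OC)/[CH:5]=[N:4]/[CH:3]=[CH:9]\[CH:8]=[CH2:6]`, where the former H6 sits on C5 and the chain from C3 to C6 holds two double bonds. As drawn, from left to right, this step is a [1,6] shift of hydrogen from a methyl group, cis to the dipole on the far carbon of the vinyl group, to the nitrile carbon of a C-vinyl nitrile ylide, giving a 2-azatriene. As drawn, the H6-C6 bond breaks and the H6-C5 bond forms. C6-C8 rises to a double bond, C9-C3 rises to a double bond, C8-C9 drops to a single bond and C5-N4 drops from a triple to a double bond.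

The saddle point of this step and the minima on both sides were optimised at B3LYP-D3(BJ)/def2-SVP; every other level named here is a single point on those structures. How high does the saddle point stand above the reactant? What reaction energy goes with it? And how far do the two numbers differ from one level to the next? Unless the sentence names something else, read every energy as electronic energy at B3LYP-D3(BJ)/def2-SVP in the gas phase and every barrier as measured from the reactant at its lowest located minimum. For the step the calculation gives a barrier of 13.7 kcal/mol above the reactant at its lowest located minimum, in electronic energy at B3LYP-D3(BJ)/def2-SVP in the gas phase. Beside it stands a reaction energy of -23.3 kcal/mol between the reactant and the product, each at its lowest located minimum, in electronic energy at B3LYP-D3(BJ)/def2-SVP in the gas phase.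

One single-point level differs from the geometry's own level in its basis set alone. Its single point returns a barrier of 13.8 kcal/mol above the reactant at its lowest located minimum, in electronic energy at B3LYP-D3(BJ)/6-31G(d)//B3LYP-D3(BJ)/def2-SVP in the gas phase. With that barrier comes a reaction energy of -24.7 kcal/mol between the reactant and the product, each at its lowest located minimum, in electronic energy at B3LYP-D3(BJ)/6-31G(d)//B3LYP-D3(BJ)/def2-SVP in the gas phase. Going from B3LYP-D3(BJ)/def2-SVP to B3LYP-D3(BJ)/6-31G(d)//B3LYP-D3(BJ)/def2-SVP, in electronic energy in the gas phase, moves the barrier, counted from the reactant at its lowest located minimum, by 0.1 kcal/mol: the two values count as about the same.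

Two further levels share one basis set and differ in functional. The first of these yields a barrier of 16.7 kcal/mol above the reactant at its lowest located minimum, in electronic energy at M06-2X/def2-TZVP//B3LYP-D3(BJ)/def2-SVP in the gas phase. Its companion number is a reaction energy of -26.8 kcal/mol between the reactant and the product, each at its lowest located minimum, in electronic energy at M06-2X/def2-TZVP//B3LYP-D3(BJ)/def2-SVP in the gas phase. Going from B3LYP-D3(BJ)/def2-SVP to M06-2X/def2-TZVP//B3LYP-D3(BJ)/def2-SVP, in electronic energy in the gas phase, raises the barrier, counted from the reactant at its lowest located minimum, by 3.0 kcal/mol. The second yields a barrier of 16.1 kcal/mol above the reactant at its lowest located minimum, in electronic energy at ωB97M-V/def2-TZVP//B3LYP-D3(BJ)/def2-SVP in the gas phase. Alongside it the calculation places a reaction energy of -28.0 kcal/mol between the reactant and the product, each at its lowest located minimum, in electronic energy at ωB97M-V/def2-TZVP//B3LYP-D3(BJ)/def2-SVP in the gas phase. Going from B3LYP-D3(BJ)/def2-SVP to ωB97M-V/def2-TZVP//B3LYP-D3(BJ)/def2-SVP, in electronic energy in the gas phase, raises the barrier, counted from the reactant at its lowest located minimum, by 2.4 kcal/mol.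

One level remains, with a basis set and a functional of its own. Its single point delivers a barrier of 15.2 kcal/mol above the reactant at its lowest located minimum, in electronic energy at ωB97X-D/6-311+G(d,p)//B3LYP-D3(BJ)/def2-SVP in the gas phase. For the two minima it gives a reaction energy of -26.7 kcal/mol between the reactant and the product, each at its lowest located minimum, in electronic energy at ωB97X-D/6-311+G(d,p)//B3LYP-D3(BJ)/def2-SVP in the gas phase. Going from B3LYP-D3(BJ)/def2-SVP to ωB97X-D/6-311+G(d,p)//B3LYP-D3(BJ)/def2-SVP, in electronic energy in the gas phase, raises the barrier, counted from the reactant at its lowest located minimum, by 1.5 kcal/mol.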